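What sits on the atoms that react? In `O=[C:8]1[CH2:2][CH:6]=[CH:7][C@@H:4](Cc2ccccc2)[O:3]1` a benzyl group and one hydrogen sit on C4, which is a stereocentre bonded to the ring oxygen O3 on one side and to C7 on the other. C8 is a carbonyl carbon: it carries a doubly bonded oxygen outside the ring and is bonded to O3 and to the methylene carbon C2. C6 and C7 each carry one hydrogen and share the double bond of the ring. The ring has six atoms, five carbons and O3, and it is a lactone with C6 next to C2 and C7 next to C4.

What leaves the ring, and what stays? The step as drawn is `O=[C:8]1[CH2:2][CH:6]=[CH:7][C@@H:4](Cc2ccccc2)[O:3]1>>O=[C:8]=[O:3].c1ccc(C/[CH:4]=[CH:7]/[CH:6]=[CH2:2])cc1`. C8 departs with both of its oxygens as `O=C=O`. The four carbons C2, C6, C7 and C4 stay joined in a chain and make up the diene `[CH2:2]=[CH:6]/[CH:7]=[CH:4]/Cc1ccccc1`, with the benzyl group still on C4 and C2 now a methylene end.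

Which bonds have to change for that? C2-C8 breaks and C4-O3 breaks: these two bonds tie the C8 unit to the four-carbon chain. Nothing forms between atoms that were apart in the ring. The other four ring bonds stay in place and change order: C2-C6 rises to a double bond, C7-C4 rises to a double bond, O3-C8 rises to a double bond, and C6-C7 drops to a single bond. The one double bond in the middle of the chain gives way to two at its ends, and C8 carries a double bond to each oxygen. C4 is no stereocentre in the product, and its double bond is drawn trans, with the benzyl group and C6 on opposite sides.

How high is the saddle point on the way from the ring to these two fragments?

Energies are electronic, at B3LYP-D3(BJ)/def2-SVP; the barrier is counted from the minimum at the reactant end of the path; each number in a solvent rests on single points at the gas-phase geometries and is set against the gas phase; 0.5 kcal/mol or less counts as about the same. For this ring opening the calculation finds a barrier of 36.5 kcal/mol in the gas phase.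

The conductor-like model lowers the barrier by 2.7 kcal/mol in acetonitrile and lowers it by 1.4 kcal/mol in toluene. SMD lowers the barrier by 2.3 kcal/mol in acetonitrile and lowers it by 1.1 kcal/mol in toluene. The conductor-like model and SMD lie within 0.5 kcal/mol of each other in the barrier, for each solvent.

By charge is meant the IAO charge. The labelled atoms are the ring atoms as drawn, C2, C4, C6, C7, C8 and O3: C2-C8 breaks, C4-O3 breaks, C2-C6 rises to a double bond, C7-C4 rises to a double bond, O3-C8 rises to a double bond, and C6-C7 drops to a single bond. The labelled atoms bear about as much charge, whatever its sign, at the transition state as at the reactant end of the path. In every 100 steps computed alike whose labelled atoms bear about as much charge, signs aside, at the transition state, acetonitrile in the conductor-like model lowers the barrier in 47, raises it in 18 and leaves it about the same in 35: this step belongs to the 47 with the lower barrier; in SMD acetonitrile lowers this step's barrier.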